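`[F:6][C:3][F:1].CC(C)(c1ccccc1F)[C:9]#[CH:8]`

Two fluorine atoms, F1 and F6, sit on the carbon C3 of `[F:6][C:3][F:1]`, and in `CC(C)(c1ccccc1F)[C:9]#[CH:8]` a quaternary carbon bearing two methyl groups and an ortho-fluorophenyl ring stands next to the alkyne carbon C9, while the other alkyne carbon, C8, is the terminal one and carries hydrogen. The one molecule on the product side is `CC(C)(c1ccccc1F)[C:9]1=[CH:8][C@@:3]1([F:6])[F:1]`. The step drawn here, read from left to right, is an addition of a singlet carbene to an alkyne (a cyclopropene forms). The left side thus holds two molecules and the right side one, and every atom of the two molecules on the left is found in the one on the right, with no by-product drawn. No atom carries a formal charge on either side. C3 is drawn with two bonds in the carbene and with four in the product. The two new bonds are C3-C8 and C3-C9, both running from that one carbon to the two alkyne carbons. No pair of atoms bonded on the left is left unbonded on the right; what is gone is one of the three bonds between C8 and C9, and C8-C9, a triple bond in the alkyne, is a double bond in the product. The product holds one three-membered ring beside its benzene ring. Both new bonds end at C3, so the two different ends of the alkyne give a single connectivity as drawn. Each reaction energy is the difference between the separate, relaxed molecules of the two sides: what the product side has, less what the reactant side has; throughout this class two molecules become one; energies, geometries and harmonic frequencies alike come from B3LYP-D3(BJ)/def2-SVP, gas phase. This step's reaction energy: -57.2 kcal/mol in electronic energy, -53.4 kcal/mol with zero-point energy; the correction is +3.8 kcal/mol. The correction is a change in zero-point energy, the energy that every vibration keeps even at absolute zero: where two molecules join, part of their translation and rotation turns into new vibrations, which add to the product side's zero-point energy. Leaving the class aside and counting all 22,029 computed steps in which two molecules become one, none larger than 28 non-hydrogen atoms, the corrections have their median at +4.5 kcal/mol; +3.4 kcal/mol to +5.6 kcal/mol holds four in five; so a step of no known class is estimated by its electronic reaction energy plus 4.5 kcal/mol, with 1.1 kcal/mol as the margin. That margin comes from the classes counted, most of them cycloadditions, and holds less often outside them. For the 239 steps counted in this class alone the correction has a median of +3.7 kcal/mol and spans +3.4 kcal/mol to +3.9 kcal/mol in four cases of five; this step lies inside that range. The finer rule puts the reaction energy with zero-point energy of a further step of the class at its electronic reaction energy plus 3.7 kcal/mol, margin 0.3 kcal/mol, as far as that range reaches from the median; it is the correction's spread that the margin measures: how accurate the reaction energy is at this level is another matter. On this step, by the count of molecules alone, -57.2 kcal/mol plus 4.5 kcal/mol gives -52.7 kcal/mol, 0.7 kcal/mol from the computed -53.4 kcal/mol: inside the count's margin of 1.1 kcal/mol. Worked with the class's median, -57.2 kcal/mol plus 3.7 kcal/mol comes to -53.5 kcal/mol, 0.1 kcal/mol from the computed -53.4 kcal/mol, inside the class's margin of 0.3 kcal/mol; the nearer estimate is the class's. B3LYP-D3(BJ)/def2-SVP puts this step's electronic reaction energy too low: on the same geometries ωB97M-V/def2-TZVP gives -50.6 kcal/mol.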